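`[CH2:9]=[S+:2][O-:4].Fc1c(F)c(F)c([C:3]#[CH:7])c(F)c1F>>Fc1c(F)c(F)c([C:3]2=[CH:7][O:4][S:2][CH2:9]2)c(F)c1F`

`[CH2:9]=[S+:2][O-:4].FC(F)(F)[C:3]#[CH:7]>>FC(F)(F)[C:3]1=[CH:7][O:4][S:2][CH2:9]1`

As drawn, from left to right, either reaction is a 1,3-dipolar cycloaddition of a sulfine (a thiocarbonyl oxide) to an alkyne.

The sulfine is the same in the pentafluorophenyl member and the trifluoromethyl member: a chain of three atoms in which the methylene carbon C9 is double-bonded to S2, and S2 carries O4, with a formal plus on sulfur and a formal minus on oxygen. The reacting part of the alkyne is the same as well: a triple bond C3-C7, with one hydrogen on C7. In both reactions two new bonds form, C9-C3 and O4-C7, so the two ends of the sulfine join the two alkyne carbons and a ring closes. C9-S2 drops to a single bond. C3-C7 drops to a double bond. S2 and O4 stay joined, and no link between two atoms is cut.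

One group changes, and it stands on C3. In the pentafluorophenyl member, C3 carries a benzene ring with fluorine on all five of its remaining carbons. In the trifluoromethyl member, C3 carries a single carbon with three fluorines. Either way, the group is attached directly to an atom that takes on a new bond, C9-C3, while C7, at the other alkyne end, carries its hydrogen.

Each product is a neutral five-membered ring of C3, C7, O4, S2 and C9, with sulfur and oxygen side by side and a double bond between C3 and C7. C9 keeps its two hydrogens, and the changed group stays on C3, now a ring carbon.

Every barrier below is an electronic energy at B3LYP-D3(BJ)/def2-SVP; both media use one set of geometries, optimised in the gas phase; both members' barriers are counted from the separated molecules; gaps of 1.0 kcal/mol or less are left uncalled.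

In the gas phase the barrier is 12.1 kcal/mol for the pentafluorophenyl member and 7.9 kcal/mol for the trifluoromethyl member; between the two lies a gap of 4.2 kcal/mol, the trifluoromethyl member being the lower.

For the pentafluorophenyl member the barrier in a conductor-like polarizable continuum model of acetonitrile is 15.1 kcal/mol, for the trifluoromethyl member it is 10.8 kcal/mol; between the two lies a gap of 4.3 kcal/mol, the trifluoromethyl member being the lower.

From the gas phase to the conductor-like model of acetonitrile the pentafluorophenyl member's barrier moves by +3.0 kcal/mol and the trifluoromethyl member's by +2.9 kcal/mol; the gap between the two, counted as the trifluoromethyl member's barrier less the pentafluorophenyl member's, changes from -4.2 kcal/mol to -4.3 kcal/mol, by 0.1 kcal/mol.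

With 613 pairs of 496 reactions of this class counted, the sizes of the moves have these medians: 3.1 kcal/mol for a barrier, 0.4 kcal/mol for a gap; for eight of ten gaps the move is 1.0 kcal/mol or less; the order that is called in the gas phase, in 310 pairs, stands in the conductor-like model of acetonitrile in 245, is turned round in 1 and is too close to call in 64; the class's count takes in this pair too.

Should a further pair of this class come up, the gap in the gas phase carries over to the conductor-like model of acetonitrile as it is, within 1.0 kcal/mol in eight cases of ten; against a gap's 0.4 kcal/mol, a barrier's own median move is 3.1 kcal/mol: twice as much or more; these numbers are on the change of medium alone, not on how true the continuum model is.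

With 0.1 kcal/mol, the move of this pair's gap lies within the allowance of 1.0 kcal/mol; and the order stands: the lower barrier is the trifluoromethyl member's in the gas phase and in the conductor-like model of acetonitrile.

How often such an estimate holds was counted on some computed cases of the class; for further cases it may hold less often.

A basis as small as def2-SVP describes oxidised sulfur poorly. Outside that comparison, on the same geometries, the more reliable ωB97M-V/def2-TZVP gives gas-phase barriers of 22.7 kcal/mol for the pentafluorophenyl member and 17.8 kcal/mol for the trifluoromethyl member.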